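The ring to remember is the one of six reacting atoms at the saddle point of `CS[C:5](=[S:3])[O:4][CH2:7][CH2:8]C1CC1>>CS[C:5]([SH:3])=[O:4].C1CC1[CH:8]=[CH2:7]`: it runs S3, C5, O4, C7, C8, H8 and back to S3. The step drawn here, read from left to right, is a Chugaev elimination.

Start with the reactant, `CS[C:5](=[S:3])[O:4][CH2:7][CH2:8]C1CC1`. It is a neutral xanthate ester with no formal charges. C5 is the thiocarbonyl carbon: it has a double bond to S3, a single bond to O4, and a single bond to the sulfur of a methylthio group. O4 links C5 to the methylene carbon C7. C7 bears two hydrogens and is bonded to C8. C8 also bears two hydrogens, and H8 is the one of that pair that moves. The remaining substituent on C8 is a cyclopropyl group, a three-membered carbon ring attached through one of its carbons.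

Six bonds change in this step. H8-C8 breaks and H8-S3 forms, moving the hydrogen from carbon to sulfur. C7-O4 breaks, separating the two-carbon chain from the oxygen. C8-C7 rises to a double bond. At the other end of the ring of changes, O4-C5 rises to a double bond and C5-S3 drops to a single bond.

Two molecules come out. In `CS[C:5](=[O:4])[SH:3]`, C5 keeps its methylthio group and now carries the carbonyl oxygen O4 and the thiol sulfur S3, which bears the former H8. The other product, `[CH2:7]=[CH:8]C1CC1`, is vinylcyclopropane: what is new is the double bond C8-C7, with C7 a terminal methylene and C8 bearing one hydrogen and the intact cyclopropyl group.

Both barriers count from the reactant at its lowest located minimum, at B3LYP-D3(BJ)/def2-SVP in the gas phase, with geometries and harmonic frequencies of that level; in this class one molecule passes through the saddle point. Added here is the change in zero-point energy, the energy that a molecule's vibrations keep even at absolute zero. In electronic energy 39.7 kcal/mol, with zero-point energy 34.9 kcal/mol: this reaction's correction comes to -4.8 kcal/mol. 109 reactions of the class are counted: their median correction is -4.5 kcal/mol, and four of five run from -5.2 kcal/mol to -3.6 kcal/mol. For a further reaction of the class: its electronic barrier less 4.5 kcal/mol, margin 0.9 kcal/mol: enough in at least four of five counted reactions. Here: 39.7 kcal/mol less 4.5 kcal/mol leaves 35.2 kcal/mol, against 34.9 kcal/mol computed: 0.3 kcal/mol apart, inside the margin.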